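In `N/[CH:5]=[N:3]\O[C:9](O)=[CH2:1]>>N[CH:5]1[N:3]2O[C:9]2(O)[CH2:1]1`, C5-C1 and C9-N3 have to be made and the double bonds C9-C1 and C5-N3 have to become single bonds: what does this step look like, and how far does its barrier depend on the kind of calculation?

The bonds that change in this step: a carbon-carbon bond forms, a carbon-nitrogen bond forms, a carbon-carbon double bond becomes a single bond and a carbon-nitrogen double bond becomes a single bond; the members of its class, steps that start from one molecule, drawn from a public data set and recomputed here, share this pattern. The sorting looks at the changing bonds and at which of them share an atom, at nothing beyond in the molecule; the members hold up to 9 non-hydrogen atoms.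

Let us go through the drawing patiently. The reactant is a single open-chain molecule with no formal charge. C1 is a terminal methylene carbon, joined by a double bond to C9. C9 carries a hydroxyl group and an oxygen, and that oxygen links it to N3. N3 is joined by a double bond to C5, and C5 carries one hydrogen and an amino group. In the step, C5-C1 forms, joining the two carbons at the ends of this chain. C9-N3 forms across the linking oxygen. C9-C1 drops to a single bond, and C5-N3 drops to a single bond. The product is bicyclic: a three-membered ring of C9, N3 and the oxygen shares the new C9-N3 bond with a four-membered ring of C5, C1, C9 and N3. C9 now bears the hydroxyl group, the ring oxygen, C1 and N3, while N3 bears the ring oxygen, C5 and C9.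

Gas phase, electronic energies, barriers from the minimum at the reactant end of the path; the geometries come from B3LYP-D3(BJ)/def2-SVP. -2.4 kcal/mol: by so much this step's barrier moves from M06-2X/def2-TZVP, 73.8 kcal/mol, to ωB97M-V/def2-TZVP, 71.4 kcal/mol. Among the 91 steps of its class computed alike the median move is -1.3 kcal/mol; between -2.8 kcal/mol and +0.5 kcal/mol lie eight of ten: this step lies inside that span. The class's median move, -1.3 kcal/mol, is smaller than the allowance, so it is the allowance that counts; for a next step computed alike expect the barrier at ωB97M-V/def2-TZVP within 1.8 kcal/mol of its barrier at M06-2X/def2-TZVP plus the class's median: in the class itself that held for eight of ten or more of the steps. If nothing is added, this step's barrier at M06-2X/def2-TZVP is 2.4 kcal/mol off the one at ωB97M-V/def2-TZVP; adding the median gives 72.5 kcal/mol and leaves 1.1 kcal/mol: within the allowance. This step is itself among the 91 steps counted.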